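Problem. Take the reaction `C=[N:4][CH3:6].C/[N:9]=[CH:2]/N>>C=[N:4][N:9](C)[C@H:2](N)[CH3:6]`. What follows is electronic energy at ωB97M-V/def2-TZVP on geometries from B3LYP-D3(BJ)/def2-SVP in the gas phase wherever nothing else is named, with each barrier counted from the separated molecules. How high is the barrier, and which of the two new bonds, N9-N4 or C2-C6, has come further at the transition state?

Solution. Start with the drawn structures. Partner A is `C=[N:4][CH3:6]`, which bears N4 and C6, and partner B is `C/[N:9]=[CH:2]/N`, which bears C2 and N9. In the product the methyl carbon C6 sits on C2, and N4 is joined to N9. So C2-C6 forms, N9-N4 forms, and C6-N4 breaks. In effect a methyl group leaves its nitrogen and lands on the carbon of the other molecule, while the two nitrogens join up. The reacting atoms form a ring of four atoms at the transition state.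

What does that ring look like? The optimised saddle point has C2-C6 at 2.49 Å and N9-N4 at 1.45 Å and C6-N4 at 1.98 Å at the transition state.

How far has each bond changed there? For the counting, the charges are IAO charges and the bond orders are of Wiberg's kind, in the IAO basis, at B3LYP-D3(BJ)/def2-SVP. The new nitrogen-nitrogen link carries a bond order of 0.94 for N9-N4 at the transition state, and the new carbon-carbon link carries a bond order of 0.26 for C2-C6. For the bond that has to go, C6-N4 has covered 51% of the way to its product bond order. On the question asked, at the transition state, N9-N4 is further along than C2-C6.

Is there a stop on the way? According to the computed path, the path runs in two stages through a single transition state, with no minimum between them.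

Which molecule pays for reaching this geometry? In the calculation, the electronic distortion energy of partner B at B3LYP-D3(BJ)/def2-SVP in the gas phase, 11.9 kcal/mol, is smaller than that of partner A, 72.7 kcal/mol.

How high is the climb, then? The calculation gives a 98.3 kcal/mol barrier in electronic energy above the separated molecules at ωB97M-V/def2-TZVP//B3LYP-D3(BJ)/def2-SVP in the gas phase.

Answer: a barrier of 98.3 kcal/mol in electronic energy above the separated molecules at ωB97M-V/def2-TZVP//B3LYP-D3(BJ)/def2-SVP in the gas phase; N9-N4 further along than C2-C6 at the transition state.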